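Every bond stays in place across this step, and start and end are drawn alike: `C1(=O)/C(=C/c2ccc(OCCc3n[c:3](oc3C)[C:4]3([CH2:6][CH2:2][CH2:7][CH2:5][CH2:1]3)[CH3:8])cc2)SC(=O)N1`. No bond forms or breaks: this is a cyclohexane ring moving out of its chair. We read the moving part off the drawing: it is the ring C4-C6-C2-C7-C5-C1, in which C4 is the quaternary carbon, carrying the methyl C8 and, through C3, the oxazole. Behind both energies and geometries stands a neural network potential named OrbMol v2. We follow the ring through the step, keeping our eyes on C3 and C8. The chair is the one in which C3 on C4 is axial and C8 on C4 is equatorial. The ring starts as a chair and finishes as a twist-boat.

The forecaster began from plain cyclohexane as its baseline and asked what the substituents on C4 changed. It judged the starting chair probably the better of the pair, with the oxazole turning its face so that its edge avoided the axial hydrogens on its side of the ring, yet still carrying some strain. Leaving the chair, it reasoned, relieved part of that strain, as the axial group tilted outward and C3 and C8 took more nearly equal positions, and this pointed to an end energy slightly below the parent ring's. Against that it set eclipsing around the quaternary centre, where heavy substituents stood in place of hydrogens, along with fresh gauche contacts for C8. It let these effects almost cancel, leaving a small net stabilisation of the twist-boat. For the barrier it reasoned that flattening around crowded C4 cost about what the relief of axial strain gave back, which kept the value near the parent's. The distant side chain and the thiazolidinedione, it decided, did nothing beyond incidental contacts.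

Now we put the calculation on the board. Numbers mean gas-phase electronic energy, counted from the starting minimum. Climbing out of the chair, the ring meets a barrier of 11.2 kcal/mol. The barrier rests on a single starting conformer. For the barrier the forecast was 10.3 kcal/mol, 0.9 kcal/mol too low. The second minimum sits 4.6 kcal/mol above the first, and that leaves a barrier of 6.6 kcal/mol for the way back. On the end minus the start the forecaster named 5.0 kcal/mol, which is 0.4 kcal/mol too high. The ring's puckering amplitude reads 0.58 Å at the top of the barrier, against 0.56 Å in the chair and 0.80 Å in the twist-boat. The potential was trained to match ωB97M-V in def2-TZVPD. A chair with an axial group need not be the lower of the ring's two chairs. This is the first leg of a ring inversion; the way on to the other chair was not computed.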